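`Br[C:8]#[N+:1][O-:5].C[C@H](Br)[CH:9]=[O:2]`

Note to self, ring first: at the saddle point the reacting atoms form a ring of five atoms, C8, N1, O5, C9 and O2, and every bond that changes lies in it: `Br[C:8]#[N+:1][O-:5].C[C@H](Br)[CH:9]=[O:2]>>C[C@H](Br)[C@H:9]1[O:5][N:1]=[C:8](Br)[O:2]1`. The step drawn here, read from left to right, is a 1,3-dipolar cycloaddition of a nitrile oxide to a carbonyl group.

One molecule, `Br[C:8]#[N+:1][O-:5]`, is the nitrile oxide, a chain of C8, N1 and O5. C8 bears a bromine atom and is triple-bonded to N1. N1 carries the formal plus charge, and O5, singly bonded to N1, carries the formal minus charge. The other molecule, `C[C@H](Br)[CH:9]=[O:2]`, is an aldehyde, with its carbonyl group between C9 and O2. C9 bears one hydrogen and a side chain. The side-chain carbon attached to C9 bears a methyl group, a bromine atom and a hydrogen; it is a stereocentre, drawn with the same configuration mark on both sides of the arrow.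

Two bonds form. C8-O2 joins the carbon of the nitrile oxide to the carbonyl oxygen, and O5-C9 joins the oxygen of the nitrile oxide to the carbonyl carbon. In the same step C8-N1, triple in the nitrile oxide, is drawn as a double bond, and O2-C9 drops to a single bond.

New in `C[C@H](Br)[C@H:9]1[O:5][N:1]=[C:8](Br)[O:2]1` is a five-membered ring of two oxygens, one nitrogen and two carbons, with no formal charges left. C9 now bears both oxygens beside its hydrogen and side chain, and is a new stereocentre. C8 keeps its bromine and now bears O2 as well.

B3LYP-D3(BJ)/def2-SVP, gas phase, for energies, geometries and harmonic frequencies alike; in this class two molecules meet at the saddle point, and both barriers count from the separated molecules. The energy that vibrations keep at absolute zero, the zero-point energy, differs between starting point and saddle point: that difference is added. The barrier goes from 7.3 kcal/mol in electronic energy to 8.3 kcal/mol with zero-point energy: by +1.0 kcal/mol. Over 47 counted reactions of the class: a median of +1.0 kcal/mol, +0.7 kcal/mol to +1.7 kcal/mol for four in five. Among these reactions a correction of +1.0 kcal/mol brought the electronic barrier to the one with zero-point energy, within a margin of 0.7 kcal/mol, in at least four cases in five. Here: 8.3 kcal/mol by the sum, 8.3 kcal/mol by the calculation: 0.0 kcal/mol apart, inside the margin.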